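`COC(=O)c1ccc[n:8][c:3]1[N:9]=[N+:7]=[N-:4]`

The azide group sits on C3, and C3 is the ring carbon between the ring nitrogen N8 and the carbon that bears the ester group: `COC(=O)c1ccc[n:8][c:3]1[N:9]=[N+:7]=[N-:4]>>COC(=O)c1ccc[n:8]2[c:3]1[n:9][n:7][n:4]2`. Going outward from C3, the azide chain runs N9, N7, N4, so its terminal nitrogen N4 hangs off the atom next to N8. As drawn, N7 carries a formal plus charge and N4 a formal minus charge, while the product drawing has no formal charges. N8-N4 forms, and that new bond closes the ring. Nothing breaks as drawn. The product has a five-membered ring fused to the six-membered ring.

As drawn, from left to right, this step is an azide-tetrazole ring closure.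

The forecaster reasoned that the barrier would be mainly the cost of bending the azide toward N8 and reorganizing the ring's pi system. The forecaster argued that the tether would already hold N8 and N4 near each other, which should ease the closure. It thought the ester group would pull electron density from the ring and weaken N8 as a nucleophile, which should push the barrier up slightly. For the overall energy, the new sigma bond and the bicyclic ring system should favour the closed form. The forecaster expected the ester group to trim that gain, and the closed form should still end up below the open one.

Now the numbers, and first the convention behind them. The level is ωB97M-V/def2-TZVP//B3LYP-D3(BJ)/def2-SVP in the gas phase and the energies are given in electronic energy, unless something else is named; a barrier is counted from the reactant at its lowest located minimum.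

The climb from the open azide comes out as a 20.0 kcal/mol barrier in electronic energy above the reactant at its lowest located minimum at ωB97M-V/def2-TZVP//B3LYP-D3(BJ)/def2-SVP in the gas phase. The blind forecast of 22.0 kcal/mol for the barrier in electronic energy above the reactant at its lowest located minimum at ωB97M-V/def2-TZVP//B3LYP-D3(BJ)/def2-SVP in the gas phase lies 2.0 kcal/mol over the calculated value and counts as a hit.

Next, the kind of energy. With zero-point energy included, the saddle point stands at a 19.4 kcal/mol barrier in electronic energy with zero-point energy above the reactant at its lowest located minimum at ωB97M-V/def2-TZVP//B3LYP-D3(BJ)/def2-SVP in the gas phase. Enthalpy gives an 18.8 kcal/mol barrier in enthalpy above the reactant at its lowest located minimum at ωB97M-V/def2-TZVP//B3LYP-D3(BJ)/def2-SVP in the gas phase. The free energy of activation is the free-energy gap between the saddle point and the reactant, the quantity a rate constant is built from. Here the calculation arrives at a 20.0 kcal/mol barrier in free energy (harmonic, 1 atm) above the reactant at its lowest located minimum at ωB97M-V/def2-TZVP//B3LYP-D3(BJ)/def2-SVP in the gas phase. Treating the low modes differently brings a 19.9 kcal/mol barrier in free energy (low modes after Grimme, 1 atm) above the reactant at its lowest located minimum at ωB97M-V/def2-TZVP//B3LYP-D3(BJ)/def2-SVP in the gas phase. The switch of standard state comes with a 20.0 kcal/mol barrier in free energy (harmonic, 1 M) above the reactant at its lowest located minimum at ωB97M-V/def2-TZVP//B3LYP-D3(BJ)/def2-SVP in the gas phase and a 19.9 kcal/mol barrier in free energy (low modes after Grimme, 1 M) above the reactant at its lowest located minimum at ωB97M-V/def2-TZVP//B3LYP-D3(BJ)/def2-SVP in the gas phase.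

Then the level of theory, with the geometries kept. On the geometries optimised at B3LYP-D3(BJ)/def2-SVP, the saddle point's and those of the minima on both sides, the barrier in electronic energy above the reactant at its lowest located minimum in the gas phase comes to 20.5 kcal/mol at B3LYP-D3(BJ)/def2-SVP, 20.4 kcal/mol at B3LYP-D3(BJ)/def2-TZVP, 23.4 kcal/mol at M06-2X/def2-TZVP, 20.0 kcal/mol at PBE0-D3(BJ)/def2-TZVP and 20.0 kcal/mol at ωB97M-V/def2-TZVP. Step by step, in electronic energy in the gas phase, the change from B3LYP-D3(BJ)/def2-SVP to B3LYP-D3(BJ)/def2-TZVP//B3LYP-D3(BJ)/def2-SVP moves the barrier, counted from the reactant at its lowest located minimum, by 0.1 kcal/mol, which counts as about the same. Next, in electronic energy in the gas phase, the change from B3LYP-D3(BJ)/def2-SVP to M06-2X/def2-TZVP//B3LYP-D3(BJ)/def2-SVP raises the barrier, counted from the reactant at its lowest located minimum, by 2.9 kcal/mol. And in electronic energy in the gas phase, the change from B3LYP-D3(BJ)/def2-SVP to PBE0-D3(BJ)/def2-TZVP//B3LYP-D3(BJ)/def2-SVP moves the barrier, counted from the reactant at its lowest located minimum, by 0.5 kcal/mol, which counts as about the same.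

Solvent comes last. For acetonitrile, going from the gas phase to a conductor-like polarizable continuum model of acetonitrile at B3LYP-D3(BJ)/def2-SVP, in electronic energy, lowers the barrier, counted from the reactant at its lowest located minimum, by 1.6 kcal/mol. Then going from the gas phase to the SMD (solvation model based on density) continuum model of acetonitrile at B3LYP-D3(BJ)/def2-SVP, in electronic energy, lowers the barrier, counted from the reactant at its lowest located minimum, by 2.2 kcal/mol. For toluene, going from the gas phase to a conductor-like polarizable continuum model of toluene at B3LYP-D3(BJ)/def2-SVP, in electronic energy, moves the barrier, counted from the reactant at its lowest located minimum, by 0.8 kcal/mol, which counts as about the same. Then going from the gas phase to the SMD (solvation model based on density) continuum model of toluene at B3LYP-D3(BJ)/def2-SVP, in electronic energy, lowers the barrier, counted from the reactant at its lowest located minimum, by 1.2 kcal/mol.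

Now where the step leads. The path ends with a reaction energy in electronic energy between the minima at the two ends of the path at ωB97M-V/def2-TZVP//B3LYP-D3(BJ)/def2-SVP in the gas phase that comes to -5.5 kcal/mol. It also carries a reaction energy in electronic energy between the minima at the two ends of the path at B3LYP-D3(BJ)/def2-SVP in the gas phase that comes to 0.5 kcal/mol. The two sides have a reaction energy in electronic energy between the separate, relaxed molecules of the two sides at ωB97M-V/def2-TZVP//B3LYP-D3(BJ)/def2-SVP in the gas phase that comes to -5.5 kcal/mol. The blind forecast of -5.0 kcal/mol for the reaction energy in electronic energy between the separate, relaxed molecules of the two sides at ωB97M-V/def2-TZVP//B3LYP-D3(BJ)/def2-SVP in the gas phase lies 0.5 kcal/mol over the calculated value and counts as a hit.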